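Bonds to make and bonds to give up, atom by atom, are the whole job in this reaction: `CC(C)/[CH:6]=[S+:9]/[O-:3].c1csc([CH:5]=[CH2:1])n1>>CC(C)[C@H:6]1[S:9][O:3][C@H:5](c2nccs2)[CH2:1]1`. As drawn, from left to right, this step is a 1,3-dipolar cycloaddition of a sulfine (a thiocarbonyl oxide) to an alkene.

C6-C1 and O3-C5 are the two bonds that form. The C6-S9 double bond drops to a single bond. The C1-C5 double bond of the vinyl group drops to a single bond as well. S9-O3 is drawn as a single bond on both sides of the arrow, and on the left it carries the positive charge on S9 and the negative charge on O3. No atom leaves: everything in the two starting molecules ends up in the one product.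

In the sulfine `CC(C)/[CH:6]=[S+:9]/[O-:3]`, the carbon C6 carries one hydrogen and an isopropyl group, and S9 is bonded to C6 and O3 alone. The alkene `[CH2:1]=[CH:5]c1nccs1` is a vinyl group on a thiazole, attached at the ring carbon that stands between the ring sulfur and the ring nitrogen. That ring has five atoms, and none of its bonds is among those that change. C5 is the alkene carbon that bears the thiazole and one hydrogen; C1 is the methylene end. The drawing pairs the ends in one way: C6 joins the methylene end C1, and O3 joins C5, the carbon with the thiazole on it.

The product `CC(C)[C@@H:6]1[CH2:1][C@@H:5](c2nccs2)[O:3][S:9]1` holds a new five-membered ring of one sulfur, one oxygen and three carbons, and the formal charges are gone. C6 now bears the isopropyl group and S9, C5 bears the thiazole and O3, and both are drawn as stereocentres.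

Geometries from B3LYP-D3(BJ)/def2-SVP; on them electronic energies in the gas phase, barriers from the separated molecules. The path computed for this step runs through the exo saddle point. The barrier of this step: 14.6 kcal/mol at M06-2X/def2-TZVP; 15.2 kcal/mol at ωB97M-V/def2-TZVP; the move, +0.6 kcal/mol. Of its class 423 steps are computed alike: for them that move has a median of +0.3 kcal/mol, and eight of ten lie between -0.3 kcal/mol and +0.8 kcal/mol: this step lies inside that span. The class's median move, +0.3 kcal/mol, is small: what counts on a next step of this class computed alike is the allowance: the barrier at M06-2X/def2-TZVP with the median added came within 0.6 kcal/mol of the barrier at ωB97M-V/def2-TZVP in eight of ten or more of these steps. Held against this step: the sum, 14.9 kcal/mol, lies 0.3 kcal/mol from the barrier at ωB97M-V/def2-TZVP, 15.2 kcal/mol: inside the allowance.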